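Begin with the drawing: `Cl[C:2]1=[CH:1]C[CH:5]=[CH:9]1.COc1ccccc1[CH:3]=[O:7]>>COc1ccccc1[C@H:3]1[C@H:1]2C[C@H:5]([CH:9]=[C:2]2Cl)[O:7]1`. On the five-membered ring the chlorine sits on C2, right next to C1, one of the two carbons that must take up a new bond. The other is C5, and a methylene carbon links C1 and C5 across the ring. On the second partner the aldehyde carbon C3 carries a hydrogen and an aryl ring, and a methoxy group stands on the ring carbon next to the one bearing C3. O7 is the carbonyl oxygen.

As drawn, from left to right, this step is a hetero-Diels-Alder reaction of a diene with a heterodienophile. C1-C3 forms. C5-O7 forms. C3-O7 drops to a single bond. C1-C2 drops to a single bond, C9-C5 drops to a single bond, and C2-C9 rises to a double bond. At the transition state the reacting atoms form a ring of six atoms, and the shape is exo.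

The forecaster reasoned that the methoxy group would push electron density onto the carbonyl and leave the aldehyde a poor acceptor. It thought the chlorine would do little to help the two partners match. The forecaster judged the pairing sluggish and expected the barrier to pay for that. On the overall energy, the forecaster reasoned that trading pi bonds for sigma bonds should pay out. It expected the strong carbon-oxygen pi bond to take back part of that gain, and it expected the lost conjugation between aldehyde and aryl ring to do the same. The bicyclic frame of the product should cost something as well.

The level is ωB97M-V/def2-TZVP//B3LYP-D3(BJ)/def2-SVP in the gas phase, the energies are given in electronic energy and a barrier is counted from the separated molecules, unless something else is named. The calculation finds a barrier of 18.8 kcal/mol at ωB97M-V/def2-TZVP//B3LYP-D3(BJ)/def2-SVP in the gas phase, in electronic energy, above the separated molecules. The blind forecast of 24.0 kcal/mol for the barrier in electronic energy above the separated molecules at ωB97M-V/def2-TZVP//B3LYP-D3(BJ)/def2-SVP in the gas phase proved 5.2 kcal/mol too high.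

A second starting point is the complex that the two partners form. There the same saddle point carries a barrier of 27.1 kcal/mol at ωB97M-V/def2-TZVP//B3LYP-D3(BJ)/def2-SVP in the gas phase, in electronic energy, above the complex of the two partners. How far apart do the two starting points lie? Counted from the complex of the two partners the barrier in electronic energy at B3LYP-D3(BJ)/def2-SVP in the gas phase is 11.3 kcal/mol higher than counted from the separated molecules. One caution: in a basis of this size each partner borrows the other's basis functions once the two are close, which lowers the complex and the transition state by a few kcal/mol against the separated molecules (basis-set superposition).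

Next comes the choice of method, with the structures left as they are. The barrier in electronic energy above the separated molecules in the gas phase, always with the saddle point and the minima on both sides as optimised at B3LYP-D3(BJ)/def2-SVP, comes to 15.9 kcal/mol at B3LYP-D3(BJ)/def2-SVP, 16.8 kcal/mol at M06-2X/6-31G(d), 12.6 kcal/mol at PBE0-D3(BJ)/def2-SVP, 22.0 kcal/mol at ωB97X-D/def2-TZVP and 18.8 kcal/mol at ωB97M-V/def2-TZVP. Each other method can then be set against the one that made the geometries. For the first, from B3LYP-D3(BJ)/def2-SVP to M06-2X/6-31G(d)//B3LYP-D3(BJ)/def2-SVP the barrier, counted from the separated molecules, moves by 0.9 kcal/mol: the two values count as about the same; both barriers are in electronic energy in the gas phase. For the next method, from B3LYP-D3(BJ)/def2-SVP to PBE0-D3(BJ)/def2-SVP//B3LYP-D3(BJ)/def2-SVP the barrier, counted from the separated molecules, falls by 3.3 kcal/mol; both barriers are in electronic energy in the gas phase. And for the third, from B3LYP-D3(BJ)/def2-SVP to ωB97X-D/def2-TZVP//B3LYP-D3(BJ)/def2-SVP the barrier, counted from the separated molecules, rises by 6.1 kcal/mol; both barriers are in electronic energy in the gas phase.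

Last comes the surrounding medium, with two continuum models for each of two solvents. Going from the gas phase to a conductor-like polarizable continuum model of toluene at B3LYP-D3(BJ)/def2-SVP, in electronic energy, moves the barrier, counted from the separated molecules, by 0.7 kcal/mol: the two values count as about the same. With the second model of that solvent, going from the gas phase to the SMD (solvation model based on density) continuum model of toluene at B3LYP-D3(BJ)/def2-SVP, in electronic energy, raises the barrier, counted from the separated molecules, by 1.9 kcal/mol. Moving to the other solvent, going from the gas phase to a conductor-like polarizable continuum model of acetonitrile at B3LYP-D3(BJ)/def2-SVP, in electronic energy, raises the barrier, counted from the separated molecules, by 1.3 kcal/mol. In the remaining case, going from the gas phase to the SMD (solvation model based on density) continuum model of acetonitrile at B3LYP-D3(BJ)/def2-SVP, in electronic energy, raises the barrier, counted from the separated molecules, by 1.9 kcal/mol.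

Where does the step lead? The step has a reaction energy of -11.5 kcal/mol at ωB97M-V/def2-TZVP//B3LYP-D3(BJ)/def2-SVP in the gas phase, in electronic energy, between the separate, relaxed molecules of the two sides. The blind forecast of -13.0 kcal/mol for the reaction energy in electronic energy between the separate, relaxed molecules of the two sides at ωB97M-V/def2-TZVP//B3LYP-D3(BJ)/def2-SVP in the gas phase proved 1.5 kcal/mol too low, which counts as a hit. The path has a reaction energy of -3.1 kcal/mol at ωB97M-V/def2-TZVP//B3LYP-D3(BJ)/def2-SVP in the gas phase, in electronic energy, between the minima at the two ends of the path. The same path has a reaction energy of 3.2 kcal/mol at B3LYP-D3(BJ)/def2-SVP in the gas phase, in electronic energy, between the minima at the two ends of the path.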